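The eye of whoever sees only the structures goes straight to a nitrogen joined to an oxygen inside a ring: `O=[c:9]1[o:4][n:2][c:5](-[c:8]2ccc(Br)s2)[o:6]1>>O=[C:9]=[O:4].Brc1cc[c:8]([N:2]=[C:5]=[O:6])s1`. The step drawn here, read from left to right, is a loss of carbon dioxide from a dioxazolone to an isocyanate (the Lossen type).

What does the drawing itself settle? The ring has five atoms: C9, O4, N2, C5 and O6. C9 carries the exocyclic oxygen, and C5 carries a thiophene ring through C8, with a bromine on that thiophene. On the right of the arrow, C9 has left with O4 and its exocyclic oxygen, and N2 is bonded to both C8 and C5. So C8-N2 forms, while C8-C5, N2-O4 and C9-O6 break. C5-O6 rises to a double bond, and O4-C9 rises to a double bond as well.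

What should all this cost, and what should the saddle point look like? The forecaster reasoned that N2-O4 would be the weakest bond of the ring and would act as the trigger. It reasoned that C8 would be a good migrator on its way from C5 to N2. The forecaster thought that this bridging should ease the climb compared with a plain alkyl group. The forecaster assumed that the bromine would be too remote to change much. It judged that the barrier would come from the balance between the breaking of N2-O4 and the help of the bridging group. The forecaster expected N2-O4 to be strongly stretched at the transition state. It reasoned that C8-N2 would be only partly formed and that C8 would stay close to C5. The forecaster concluded that breaking ahead of forming would make a central transition state.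

Before any energy can be weighed, its meaning has to be fixed: unless something else is named, an energy here is an electronic energy at M06-2X/def2-TZVP on geometries from B3LYP-D3(BJ)/def2-SVP in the gas phase and a barrier is counted from the minimum at the reactant end of the path. What separates the two ends of the path? The calculation assigns the step a -40.8 kcal/mol reaction energy at M06-2X/def2-TZVP//B3LYP-D3(BJ)/def2-SVP in the gas phase, in electronic energy, between the minima at the two ends of the path. Does a surrounding medium shift the barrier at all? Going from the gas phase to the SMD (solvation model based on density) continuum model of acetonitrile at B3LYP-D3(BJ)/def2-SVP, in electronic energy, moves the barrier, counted from the reactant at its lowest located minimum, by 0.4 kcal/mol: the two values count as about the same. Going from the gas phase to the SMD (solvation model based on density) continuum model of toluene at B3LYP-D3(BJ)/def2-SVP, in electronic energy, moves the barrier, counted from the reactant at its lowest located minimum, by 0.2 kcal/mol: the two values count as about the same. How high, then, is the climb in the gas phase? Level after level on the same structures (the saddle point and the minima on both sides, from B3LYP-D3(BJ)/def2-SVP), the barrier in electronic energy above the minimum at the reactant end of the path in the gas phase reads 39.9 kcal/mol at B3LYP-D3(BJ)/def2-SVP, 44.7 kcal/mol at PBE0-D3(BJ)/def2-TZVP, 47.5 kcal/mol at ωB97X-D/def2-SVP, 44.3 kcal/mol at ωB97X-D/def2-TZVP and 48.0 kcal/mol at M06-2X/def2-TZVP. The blind forecast of 28.0 kcal/mol for the barrier in electronic energy above the minimum at the reactant end of the path at M06-2X/def2-TZVP//B3LYP-D3(BJ)/def2-SVP in the gas phase proved 20.0 kcal/mol too low.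

Next comes the geometry, starting with the ring bond between nitrogen and oxygen. In the calculation the path opens with N2-O4 measuring 1.41 Å at the reactant end of the path and arrives at N2-O4 measuring 1.93 Å at the transition state. The forecast of 1.90 Å for N2-O4 proved 0.03 Å too short, which counts as a hit.

What of the bond that has to form? The path closes with C8-N2 measuring 1.36 Å at the product end of the path, and the saddle point holds C8-N2 measuring 2.12 Å at the transition state. The forecast of 2.10 Å for C8-N2 proved 0.02 Å too short, which counts as a hit.

Two more bonds have to be checked. For the carbon-carbon bond, the path offers C8-C5 measuring 1.44 Å at the reactant end of the path and then C8-C5 measuring 1.50 Å at the transition state. The ring bond at C9 shows C9-O6 measuring 1.39 Å at the reactant end of the path, then C9-O6 measuring 2.07 Å at the transition state.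

How much of each bond is left in electronic terms? Charges are IAO charges and bond orders are Wiberg bond orders in the IAO basis, at B3LYP-D3(BJ)/def2-SVP. The two ring bonds to oxygen show an N2-O4 bond order of 0.36 at the transition state and a C9-O6 bond order of 0.23. The two bonds at C8 show a C8-N2 bond order of 0.19 and a C8-C5 bond order of 0.90. The two bonds drawn double on the right of the arrow show a C5-O6 bond order of 1.48 and an O4-C9 bond order of 1.65.

Where does the charge go meanwhile? The ring oxygen O6 passes from a charge of -0.30 e on O6 at the reactant end of the path to a charge of -0.46 e on O6 at the transition state. Its partner in the ring, O4, shows a charge of -0.21 e on O4 at the reactant end of the path and then a charge of -0.31 e on O4 at the transition state.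

What remains to be asked is the share of its change that each bond has made. N2-O4 stands at 64% of its change in bond order, and C9-O6 stands at 77% of its change in bond order. C8-N2 stands at 16% of its change in bond order, and C8-C5 stands at 18% of its change in bond order. On average the four forming and breaking bonds stand at 44% of their change in bond order. The path runs in one stage. The blind forecast that the transition state would be central holds: this is a central transition state.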